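`C[C@@H:5]1[C:2](=O)[O:1][CH2:3][CH:9]=[C:8]1C(F)(F)F>>C/[CH:5]=[C:8](/C(F)(F)F)[CH:9]=[CH2:3].O=[C:2]=[O:1]`

`C[C@H:5]1[C:2](=O)[O:1][CH2:3][CH:9]=[C:8]1F>>C/[CH:5]=[C:8](/F)[CH:9]=[CH2:3].O=[C:2]=[O:1]`

Taken from left to right as drawn, the one reaction is a retro-hetero-Diels-Alder loss of carbon dioxide from a 3,6-dihydro-2-pyranone to a diene and so is the other.

A single group separates the two structures: the trifluoromethyl member carries a trifluoromethyl group on C8, and the fluoro member carries a fluorine atom there. The left-hand side of each reaction holds one molecule, built around a six-membered ring. That ring runs from the ring oxygen O1 through C3, C9, C8 and C5 to the carbonyl carbon C2, with a double bond between C8 and C9. The right-hand side holds two molecules: carbon dioxide, which contains C2 and O1, and an open-chain diene, which contains C5, C8, C9 and C3. In both reactions, two bonds of the ring break, C5-C2 and C3-O1. C5-C8 rises to a double bond, C9-C3 rises to a double bond, and O1-C2 rises to a double bond, while C8-C9 drops to a single bond. The changed group stands on C8 on both sides, bonded to an atom at which C5-C8 and C8-C9 both end. On the right-hand side, C8 is an inner carbon of the diene, between C5 and C9. Neither broken bond ends at C8: C5-C2 ends at the neighbouring atom C5, and C3-O1 lies further off.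

The reaction energies compared are electronic ones, for the gas phase; at neither level is a structure relaxed again: reactants and products stand as optimised at B3LYP-D3(BJ)/def2-SVP; both reaction energies are defined alike: the difference between the separate, relaxed molecules of the two sides, with the left-hand side subtracted; a difference of 1.0 kcal/mol or less is too close to call; above that, the lower reaction energy is the more negative or less positive one.

The trifluoromethyl member's reaction energy at B3LYP-D3(BJ)/def2-SVP amounts to 1.7 kcal/mol, the fluoro member's to 0.2 kcal/mol; the fluoro member's reaction energy is the lower of the two, by 1.5 kcal/mol.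

The trifluoromethyl member has a reaction energy of -5.0 kcal/mol at B3LYP-D3(BJ)/def2-TZVP, the fluoro member one of -6.3 kcal/mol: the fluoro member is lower in reaction energy by 1.3 kcal/mol.

Run the fluoro member's reaction forwards and the trifluoromethyl member's backwards, on paper: the energy of that exchange is the fluoro member's reaction energy less the trifluoromethyl member's.

The shifts from B3LYP-D3(BJ)/def2-SVP to B3LYP-D3(BJ)/def2-TZVP are -6.7 kcal/mol (the trifluoromethyl member) and -6.5 kcal/mol (the fluoro member); that takes the difference from -1.5 kcal/mol to -1.3 kcal/mol: a change of 0.2 kcal/mol.

From 306 reactions of this class 387 pairs were formed and counted: a reaction energy shifts by 6.6 kcal/mol in the median, a difference by 0.3 kcal/mol (sizes only); eight in ten differences change by 0.8 kcal/mol at most; of 285 pairs with a lower member at B3LYP-D3(BJ)/def2-SVP, that member is still the lower at B3LYP-D3(BJ)/def2-TZVP in 259, the other one in none, and the call is too close in 26; that count includes this pair.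

If a further pair from the class is to be judged, estimate the difference at B3LYP-D3(BJ)/def2-TZVP by the one at B3LYP-D3(BJ)/def2-SVP; eight times out of ten the two lie within 0.8 kcal/mol; in 259 of the 285 ranked pairs the lower member stays the same; one reaction energy alone shifts by 6.6 kcal/mol in the median, at least double the 0.3 kcal/mol of a difference; agreement between the two settings is counted; the accuracy of either level is a separate matter.

Held against that rule, this pair's difference changes by 0.2 kcal/mol, within the rule's 0.8 kcal/mol; and the fluoro member keeps the lower reaction energy from B3LYP-D3(BJ)/def2-SVP to B3LYP-D3(BJ)/def2-TZVP.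

How often such an estimate holds was counted on some computed cases of the class; for further cases it may hold less often.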